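`C[C:4]1=[C:3](c2cccc(F)c2)[CH2:9]S[CH2:5]1`

Look at the ring on the left of the page. You have five ring atoms, one of them sulfur, and the sulfur is flanked by two methylene carbons, C9 and C5. C9 is joined to C3, which carries the fluorophenyl group. C5 is joined to C4, which carries a methyl group. C3 and C4 share the ring's double bond, and C9 and C5 each hold one of the hydrogens that matter here, H9 on C9 and H5 on C5.

Here is the step as drawn: `C[C:4]1=[C:3](c2cccc(F)c2)[CH2:9]S[CH2:5]1>>C[c:4]1[c:3](-c2cccc(F)c2)[cH:9]s[cH:5]1.[H][H]`.

As drawn, from left to right, this step is a loss of dihydrogen from a five-membered ring (a 1,4-elimination across the ring).

So which bonds must change? H9-C9 and C5-H5 break, and H9-H5 forms.

What could you say from the structures alone? From them one would expect a single cyclic transition state, with both bonds to carbon partly broken and H9-H5 partly formed. The forecaster reasoned that no ionic intermediate was plausible, so the path should run in one stage. The forecaster argued that both bonds to carbon would have to stretch before the forming H9-H5 bond repaid anything. It reasoned that the sulfur ring should have a barrier similar to that of its carbocyclic analogue.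

The forecaster reasoned that stretching H9-C9 would put radical or partial-charge character on C9. The forecaster thought that this character should spread through C3 into the aryl ring (a mistake, since C3 is the middle carbon of the allyl unit and the character spreads to C4 instead), while the methyl group on C4 would give only weak help. It expected H9-C9 to move ahead of H9-H5. The forecaster reasoned that the two ends should lie close in energy, and it expected the transition state near the middle of the path. It thought H9-H5 would form only once both hydrogens had moved.

Now you can walk along the path itself. What follows is electronic energy at B3LYP-D3(BJ)/def2-SVP in the gas phase, with each barrier counted from the minimum at the reactant end of the path, wherever nothing else is named. Bond orders are Wiberg bond orders in the IAO basis.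

Put your eye on H9-H5, H9-C9 and C5-H5: the point at 3% of the stretch of the path in which the bonds change has an electronic energy at B3LYP-D3(BJ)/def2-SVP in the gas phase of 29.8 kcal/mol above the minimum at the reactant end of the path, with 1.58 Å for H9-H5 (bond order 0.04), 1.19 Å for H9-C9 (0.88), 1.20 Å for C5-H5 (0.87).

Where does the transition state lie? 36% of the stretch of the path in which the bonds change lies before the transition state. For its place by bond order, the blind forecast that the transition state would be central holds: the three forming and breaking bonds have made 50% of their change in bond order at the transition state, on average: by that measure (under 40% early, over 60% late) it is central; where it lies on the way, in per cent of the stretch, is another measure.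

How high is the climb? The calculation gives a barrier that comes to 62.7 kcal/mol above the minimum at the reactant end of the path, in electronic energy at ωB97M-V/def2-TZVP//B3LYP-D3(BJ)/def2-SVP in the gas phase. Beside it stands a barrier that comes to 59.4 kcal/mol above the minimum at the reactant end of the path, in electronic energy at B3LYP-D3(BJ)/def2-SVP in the gas phase. The blind forecast of 48.0 kcal/mol for the barrier in electronic energy above the minimum at the reactant end of the path at B3LYP-D3(BJ)/def2-SVP in the gas phase was 11.4 kcal/mol too low.

Do C5-H5 and H9-C9 change together or one after the other? Along the path C5-H5 and H9-C9 change together. Turning to the sequence with H9-H5, the blind forecast that H9-C9 would change before H9-H5 along the path stays open: the calculation does not settle it. The forecast that the path would run in one stage holds: the path runs in one stage.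

Now return to H9-H5, H9-C9 and C5-H5 once more: the point at 98% of the stretch of the path in which the bonds change has an electronic energy at B3LYP-D3(BJ)/def2-SVP in the gas phase of 34.4 kcal/mol above the minimum at the reactant end of the path, with 0.77 Å for H9-H5 (bond order 0.93), 2.14 Å for H9-C9 (0.05), 2.15 Å for C5-H5 (0.04).

The point at 98% of that stretch is not the path's end: its energy stands 19.6 kcal/mol above the minimum at the product end of the path. The calculation finds a 14.8 kcal/mol reaction energy between the minima at the two ends of the path, in electronic energy at B3LYP-D3(BJ)/def2-SVP in the gas phase. At this level the two ends lie further apart in energy than the forecaster expected, with the product end the higher.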